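`CC1(C=O)CC[C:2](=[O+:6][O-:1])[CH2:8]C1`

One bond has to be made and one has to be broken: H8-O1 forms and H8-C8 breaks. The reaction as drawn is `CC1(C=O)CC[C:2](=[O+:6][O-:1])[CH2:8]C1>>C[C@]1(C=O)CC[C:2]([O:6][OH:1])=[CH:8]C1`. The step drawn here, read from left to right, is a 1,4-shift of a hydrogen from the syn alkyl group of a carbonyl oxide to its end oxygen.

Start with the left side of the drawing. C2 is a carbon of a six-membered ring, and it is double-bonded to O6. O6 bears the formal positive charge and is joined to O1, which bears the formal negative charge. C8 is the ring methylene next to C2, and H8 is one of its two hydrogens. The ring carbon opposite C2 holds a methyl group and a formyl group, and neither group takes part in any bond named here.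

On the right side the formal charges are gone. O1 holds the former H8, and O6 stays joined to O1. C2-O6 drops to a single bond. C8-C2 rises to a double bond, and C8 keeps one hydrogen. Read in a line, the reacting atoms run C8, C2, O6, O1, with H8 on C8 at one end of that line and its new partner O1 at the other.

The drawing leaves open where the transition state lies, how high it stands and where the energy ends up. Those answers come from the calculation. Unless something else is named, barriers are counted from the minimum at the reactant end of the path and given in electronic energy, in the gas phase, at B3LYP-D3(BJ)/def2-SVP. For the bonds, the bond orders are of Wiberg's kind, in the IAO basis and the charges are IAO charges. The path has a single stage.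

The atoms to look at near the start of the stretch are H8, O1 and C8. The point at 3% of the stretch of the path in which the bonds change has an electronic energy at B3LYP-D3(BJ)/def2-SVP in the gas phase of 4.7 kcal/mol above the minimum at the reactant end of the path, with 1.98 Å for H8-O1 (bond order 0.06), 1.11 Å for H8-C8 (0.85).

Where on the way does the transition state lie? 39% of the stretch of the path in which the bonds change lies before the transition state. The two forming and breaking bonds have made 42% of their change in bond order at the transition state, on average: by that measure (under 40% early, over 60% late) it is central; where it lies on the way, in per cent of the stretch, is another measure.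

What do H8-O1 and H8-C8 look like at that point? The point at 39% of the stretch of the path in which the bonds change has an electronic energy at B3LYP-D3(BJ)/def2-SVP in the gas phase of 14.5 kcal/mol above the minimum at the reactant end of the path, with 1.40 Å for H8-O1 (bond order 0.35), 1.33 Å for H8-C8 (0.51).

How high is the climb? The calculation gives a 14.5 kcal/mol barrier above the minimum at the reactant end of the path, in electronic energy at B3LYP-D3(BJ)/def2-SVP in the gas phase. Beside it stands a 14.3 kcal/mol barrier above the minimum at the reactant end of the path, in electronic energy at ωB97M-V/def2-TZVP//B3LYP-D3(BJ)/def2-SVP in the gas phase.

What do H8-O1 and H8-C8 look like on the far side of the transition state? The point at 96% of the stretch of the path in which the bonds change has an electronic energy at B3LYP-D3(BJ)/def2-SVP in the gas phase of 11.0 kcal/mol below the minimum at the reactant end of the path, with 0.98 Å for H8-O1 (bond order 0.80), 2.01 Å for H8-C8 (0.05). The path goes on beyond the point at 96% of that stretch: the energy there is still 8.3 kcal/mol above the minimum at the product end of the path. The step comes out with a -19.3 kcal/mol reaction energy between the minima at the two ends of the path, in electronic energy at B3LYP-D3(BJ)/def2-SVP in the gas phase.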